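Around the reacting atoms of `CC[N+:9](=[CH2:2])[B-:1](F)(F)[CH2:7]/[CH:5]=[CH:8]/C`, an ethyl group sits on N9, two fluorines on B1 and a methyl group on C8, while C2 is a terminal methylene carbon. The product side of the arrow is `CC[N:9]([CH2:2][C@@H:8](C)[CH:5]=[CH2:7])[B:1](F)F`. The step drawn here, read from left to right, is a transfer of the allyl group from boron to the imine carbon within the adduct of an allylborane with an imine, over a ring of six, giving an aminoborane. The reactant is drawn with a formal positive charge on N9 and a formal negative charge on B1, a double bond between N9 and C2, and a trans double bond between C5 and C8. The product is drawn with no formal charges. The ring of six consists of B1, C7, C5, C8, C2 and N9. The one new bond on the product side is C8-C2, which joins the methyl-bearing end of the allyl group to the imine carbon. The bond that is gone is C7-B1, which held the other end of the allyl group on boron. C8-C5 drops to a single bond, and C5-C7 rises to a double bond, so the product has a terminal vinyl group on C8. N9-C2 drops to a single bond. C8 is a doubly bonded carbon in the reactant and a stereocentre in the product, drawn there with one configuration. In this class one molecule becomes another; each reaction energy is the difference between the reactant and the product, each at its lowest located minimum: what the product side has, less what the reactant side has; geometries, harmonic frequencies and energies are all computed at B3LYP-D3(BJ)/def2-SVP in the gas phase; free energies are for ideal gases at 298.15 K, each species at 1 atm; the entropy term of a correction is minus that temperature times the change of entropy, so a loss of entropy gives it a plus sign. This step's reaction energy is -21.5 kcal/mol in electronic energy and -20.4 kcal/mol in free energy: a correction of +1.1 kcal/mol. This correction is made of +1.6 kcal/mol in zero-point energy and thermal enthalpy and -0.5 kcal/mol in the entropy term. Leaving the class aside and counting all 17,607 computed steps in which one molecule becomes another, none larger than 26 non-hydrogen atoms, the corrections have their median at +0.1 kcal/mol; -1.6 kcal/mol to +3.1 kcal/mol holds four in five; so the rule by the count of molecules reads, for a step of no known class: its electronic reaction energy unchanged, with 3.0 kcal/mol as the margin. Among 192 counted steps of this class the median correction is +1.5 kcal/mol; +0.5 kcal/mol to +2.6 kcal/mol holds four in five; this step lies inside that range. The class's own rule puts the reaction energy in free energy of a further step of the class at its electronic reaction energy plus 1.5 kcal/mol, margin 1.1 kcal/mol (that range's widest reach from the median: at least four in five of the counted corrections are inside that margin); it is the correction's spread that the margin measures: how accurate the reaction energy is at this level is another matter; the class's margin, 1.1 kcal/mol, is more than half of its median correction's 1.5 kcal/mol: the class's rule tells the sign of the correction rather than its size. On this step the rule by the count of molecules adds nothing: -21.5 kcal/mol against -20.4 kcal/mol computed, 1.1 kcal/mol apart, inside the count's margin of 3.0 kcal/mol. Worked with the class's median, -21.5 kcal/mol plus 1.5 kcal/mol comes to -20.0 kcal/mol, which lies 0.4 kcal/mol from the computed -20.4 kcal/mol, inside the class's margin of 1.1 kcal/mol; the nearer estimate is the class's.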